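Before any calculation, a chemist has only the drawing, and the forecaster was in that position. It saw the reacting structures and the bonds that change, along with the level of theory and the medium, but no energy, length or charge from the calculation. The reaction as drawn is `FC(F)(F)[C:1]([CH:4]=[CH2:5])=[CH2:7].FC[CH:9]=[O:2]>>FC[C@H:9]1[CH2:7][C:1](C(F)(F)F)=[CH:4][CH2:5][O:2]1`. The step drawn here, read from left to right, is a hetero-Diels-Alder reaction of a diene with a heterodienophile. Partner A is `[CH2:5]=[CH:4][C:1](=[CH2:7])C(F)(F)F`, which bears C1, C4, C5 and C7, and partner B is `[O:2]=[CH:9]CF`, which bears O2 and C9.

Reading the drawing, the trifluoromethyl group stands on C1, an inner carbon of the diene, and C5 and C7 are the two diene ends. C9 is the carbonyl carbon of the aldehyde, and it bears the fluoromethyl group. Two bonds form, C7-C9 and C5-O2, and the product ring holds six atoms. C9-O2 drops to a single bond. C7-C1 and C4-C5 each drop to a single bond, while C1-C4 rises to a double bond.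

The forecaster reasoned that the trifluoromethyl group would make the diene a poorer donor. That should raise the barrier. The fluoromethyl group should partly compensate by making the carbonyl carbon more electrophilic. The forecaster reasoned that neither partner was strongly activated, so it expected a clear barrier. The forecaster thought the carbonyl carbon would be the electrophilic end of the aldehyde. It reasoned that a carbon-oxygen bond would form over a longer reach. It expected C5-O2 to be the longer of the two forming bonds at the transition state. The forecaster reasoned that both forming bonds would still be far from their final lengths. It pictured the ring as already well developed, and it concluded that the transition state would be central.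

Now the calculation. For everything that comes next, energies are given in electronic energy at ωB97M-V/def2-TZVP//B3LYP-D3(BJ)/def2-SVP in the gas phase and a barrier is counted from the separated molecules, unless something else is named. This step's numbers are for its exo transition state, which lies above the endo one. The height of the climb is the obvious place to begin. Keeping the structures of the saddle point and of the minima on both sides as B3LYP-D3(BJ)/def2-SVP gave them, the barrier in electronic energy above the separated molecules in the gas phase is 17.1 kcal/mol at B3LYP-D3(BJ)/def2-SVP, 21.4 kcal/mol at B3LYP-D3(BJ)/def2-TZVP, 19.6 kcal/mol at M06-2X/6-31G(d), 23.6 kcal/mol at M06-2X/def2-TZVP and 23.8 kcal/mol at ωB97M-V/def2-TZVP. The blind forecast of 24.0 kcal/mol for the barrier in electronic energy above the separated molecules at ωB97M-V/def2-TZVP//B3LYP-D3(BJ)/def2-SVP in the gas phase was 0.2 kcal/mol too high, which counts as a hit. For the step from start to finish, the calculation gives a -33.0 kcal/mol reaction energy at ωB97M-V/def2-TZVP//B3LYP-D3(BJ)/def2-SVP in the gas phase, in electronic energy, between the separate, relaxed molecules of the two sides.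

Next comes the geometry of the saddle point, which carries a single imaginary frequency of 525i cm-1. The new carbon-carbon bond stands with C7-C9 at 2.07 Å at the transition state. The forecast of 2.08 Å for C7-C9 was 0.01 Å too long, which counts as a hit. The optimised structure has C5-O2 at 2.05 Å. The forecast of 2.30 Å for C5-O2 was 0.25 Å too long. In the imaginary mode, C7-C9 makes up 61% of the stretching of the two forming bonds in the imaginary mode.

Getting both molecules into this shape has a price. The electronic distortion energy of partner B at B3LYP-D3(BJ)/def2-SVP in the gas phase, 12.6 kcal/mol, is smaller than that of partner A, 24.5 kcal/mol. The other side of the ledger is an electronic interaction energy of -19.9 kcal/mol between the two distorted partners at the transition state at B3LYP-D3(BJ)/def2-SVP in the gas phase.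

The last question is how far the new bonds have come. Here, by bond order is meant the Wiberg bond order in the IAO basis, by charge the IAO charge, at B3LYP-D3(BJ)/def2-SVP. Along the path the bonds change in one stage. Charge moves between the molecules as well: partner A has given up 0.19 e of charge at the transition state, and partner B has taken up 0.19 e of charge at the transition state. The saddle point shows a C7-C9 bond order of 0.44 at the transition state and a C5-O2 bond order of 0.34. On average the two forming bonds stand at 39% of their change in bond order. The blind forecast that the transition state would be central does not hold: the transition state is early.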